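In `Fc1cccc(/[CH:1]=[CH:5]/[CH2:4][B:8]2OCCO2)c1>>Fc1cccc([C@H:1]([CH:5]=[CH2:4])[B:8]2OCCO2)c1`, the fluorinated aryl ring sits on C1, C1 is joined to C5 by a double bond, and C4 is a methylene group bearing B8. The boron-bearing ring is five-membered, with two oxygen atoms attached to boron. On the right, C1 bears the aryl ring, B8 and a vinyl group ending in C4. B8-C1 forms and B8-C4 breaks; C4-C5 rises to a double bond and C5-C1 drops to a single bond. The step drawn here, read from left to right, is a 1,3-borotropic shift of an allylboron compound.

The forecaster pictured a concerted migration with B8 bridging C1 and C4. The forecaster reasoned that the oxygen lone pairs would donate into the empty p orbital of boron and make it a weak acceptor. Such a boron should engage the alkene only reluctantly, and that reluctance was expected to govern the barrier. For the reaction energy, the forecaster reasoned that losing conjugation with the ring and losing alkene substitution would both cost energy. Placing boron on a secondary benzylic carbon was expected to offset part of that cost. A weak contact between the ring and boron might add to the offset, and the meta fluorine should reduce it slightly. The product should therefore lie above the reactant.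

Unless something else is named, an energy here is an electronic energy at ωB97M-V/def2-TZVP on geometries from B3LYP-D3(BJ)/def2-SVP in the gas phase, and a barrier is counted from the reactant at its lowest located minimum. The calculation arrives at a barrier in electronic energy above the reactant at its lowest located minimum at ωB97M-V/def2-TZVP//B3LYP-D3(BJ)/def2-SVP in the gas phase that comes to 40.4 kcal/mol. The blind forecast of 33.0 kcal/mol for the barrier in electronic energy above the reactant at its lowest located minimum at ωB97M-V/def2-TZVP//B3LYP-D3(BJ)/def2-SVP in the gas phase lies 7.4 kcal/mol under the calculated value.

The path itself offers a second zero, and from it the saddle point carries a barrier in electronic energy above the minimum at the reactant end of the path at ωB97M-V/def2-TZVP//B3LYP-D3(BJ)/def2-SVP in the gas phase that comes to 40.3 kcal/mol.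

Next comes the level of theory on fixed geometries: the barrier in electronic energy above the reactant at its lowest located minimum in the gas phase, always with the saddle point and the minima on both sides as optimised at B3LYP-D3(BJ)/def2-SVP, comes to 41.9 kcal/mol at B3LYP-D3(BJ)/def2-SVP, 44.2 kcal/mol at B3LYP-D3(BJ)/def2-TZVP, 38.5 kcal/mol at M06-2X/6-311+G(d,p), 41.3 kcal/mol at ωB97X-D/6-311+G(d,p) and 40.4 kcal/mol at ωB97M-V/def2-TZVP. Going from B3LYP-D3(BJ)/def2-SVP to B3LYP-D3(BJ)/def2-TZVP//B3LYP-D3(BJ)/def2-SVP, in electronic energy in the gas phase, raises the barrier, counted from the reactant at its lowest located minimum, by 2.3 kcal/mol. With a change of both functional and basis set, going from B3LYP-D3(BJ)/def2-SVP to M06-2X/6-311+G(d,p)//B3LYP-D3(BJ)/def2-SVP, in electronic energy in the gas phase, lowers the barrier, counted from the reactant at its lowest located minimum, by 3.5 kcal/mol. The remaining comparison runs the same way: going from B3LYP-D3(BJ)/def2-SVP to ωB97X-D/6-311+G(d,p)//B3LYP-D3(BJ)/def2-SVP, in electronic energy in the gas phase, moves the barrier, counted from the reactant at its lowest located minimum, by 0.7 kcal/mol, which counts as about the same.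

Continuum solvent enters last. For the polar medium, going from the gas phase to a conductor-like polarizable continuum model of acetonitrile at B3LYP-D3(BJ)/def2-SVP, in electronic energy, moves the barrier, counted from the reactant at its lowest located minimum, by 0.1 kcal/mol, which counts as about the same, and going from the gas phase to the SMD (solvation model based on density) continuum model of acetonitrile at B3LYP-D3(BJ)/def2-SVP, in electronic energy, moves the barrier, counted from the reactant at its lowest located minimum, by 0.6 kcal/mol, which counts as about the same. For the second solvent, going from the gas phase to a conductor-like polarizable continuum model of toluene at B3LYP-D3(BJ)/def2-SVP, in electronic energy, moves the barrier, counted from the reactant at its lowest located minimum, by 0.1 kcal/mol, which counts as about the same, and going from the gas phase to the SMD (solvation model based on density) continuum model of toluene at B3LYP-D3(BJ)/def2-SVP, in electronic energy, moves the barrier, counted from the reactant at its lowest located minimum, by 0.6 kcal/mol, which counts as about the same.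

The step closes with a reaction energy in electronic energy between the minima at the two ends of the path at ωB97M-V/def2-TZVP//B3LYP-D3(BJ)/def2-SVP in the gas phase that comes to 4.3 kcal/mol. The geometry's own level has a reaction energy in electronic energy between the minima at the two ends of the path at B3LYP-D3(BJ)/def2-SVP in the gas phase that comes to 6.0 kcal/mol. Next comes a reaction energy in electronic energy between the separate, relaxed molecules of the two sides at ωB97M-V/def2-TZVP//B3LYP-D3(BJ)/def2-SVP in the gas phase that comes to 4.3 kcal/mol. The blind forecast of 4.0 kcal/mol for the reaction energy in electronic energy between the separate, relaxed molecules of the two sides at ωB97M-V/def2-TZVP//B3LYP-D3(BJ)/def2-SVP in the gas phase lies 0.3 kcal/mol under the calculated value and counts as a hit.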